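Which bonds change in the step `C[C:4](=O)[NH:5][CH:1]=O>>C[CH:4]=O.O=[C:1]=[NH:5]`, and what barrier does the calculation give for it? The bond C4-H1 has to be made, and the bonds C1-H1 and C4-N5 have to be broken. A class means here the same pattern of bonds that form, break or change their order, between the same elements; its members are steps of two public data sets, computed anew.

The reactant `C[C:4](=O)[NH:5][CH:1]=O` is an open-chain imide: a single nitrogen, N5, carries its own hydrogen and two acyl groups. On one side stands the acetyl group, whose carbonyl carbon C4 bears a methyl group, a doubly bonded oxygen and N5. On the other side stands the formyl group, whose carbonyl carbon C1 bears a doubly bonded oxygen, N5 and the hydrogen H1. H1 is bonded to C1, and C1 and C4 are both bonded to N5, so the way from H1 to C4 along the drawn bonds runs through C1 and N5. The hydrogen that has to reach C4 is therefore the formyl hydrogen. At the saddle point the reacting atoms H1, C4, N5 and C1 form a ring of four atoms.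

The methyl group on C4 and the oxygens on C4 and C1 stand as drawn on both sides of the arrow. The bond C4-N5 breaks, and the one molecule becomes two. C4-H1 forms in place of the bond to N5, and the acetyl side leaves as acetaldehyde, `CC=O`. N5-C1 rises to a double bond, and C1, now without H1, bears double bonds to N5 and to its oxygen: the other product is isocyanic acid, `[NH:5]=[C:1]=O`, with the hydrogen of N5 still on N5.

Geometries from B3LYP-D3(BJ)/def2-SVP; on them electronic energies in the gas phase, barriers from the minimum at the reactant end of the path. The barrier of this step: 70.6 kcal/mol at B3LYP/def2-SVP; 70.4 kcal/mol at B3LYP-D3(BJ)/def2-SVP; the move, -0.2 kcal/mol. That move has a median of -0.3 kcal/mol in its class (86 steps computed alike) and runs from -0.7 kcal/mol to +0.2 kcal/mol in eight of ten: this step lies inside that span. Between B3LYP/def2-SVP and B3LYP-D3(BJ)/def2-SVP the class's median move is small, -0.3 kcal/mol: on a next step of this class computed alike it is the allowance that counts: 0.5 kcal/mol around the barrier at B3LYP/def2-SVP with the median added, as in eight of ten or more of these steps. On this step itself 70.6 kcal/mol with the median added gives 70.3 kcal/mol, 0.1 kcal/mol from the 70.4 kcal/mol at B3LYP-D3(BJ)/def2-SVP: within that allowance; with nothing added the two barriers lie 0.2 kcal/mol apart; this step is itself among the 86 steps counted.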